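I start with what is drawn. The base is `C[O-:7]`, a methyl group on an oxygen, O7, that carries the negative charge. The substrate is `[CH3:2][CH2:4][Br:5]`. C4 bears Br5 and two hydrogens. Its neighbour C2 bears only hydrogens, and H2 is one of them. Nothing else sits on either carbon.

Now the bonds. O7-H2 forms. H2-C2 breaks. C4-Br5 breaks. C2-C4 rises to a double bond. That leaves `CO`, `C=C` and `[Br-]`. The transition state has the anti shape.

How high should the climb be? The forecaster reasoned that a small ion with concentrated charge would be strongly stabilised by a polar medium. It reasoned that moving this ion into a transition state with spread-out charge should cost real energy. For the overall energy, the forecaster argued that a strong bond from oxygen to hydrogen and a new pi bond would outweigh the two bonds given up. It thought that the charge would end on a large ion needing less stabilisation from the medium, and that losing the stabilisation of the small ion should trim the gain.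

I need a convention now: what follows is electronic energy at ωB97M-V/def2-TZVP on geometries from B3LYP-D3(BJ)/ma-def2-SVP (with p functions on hydrogen) in a conductor-like polarizable continuum model of acetonitrile wherever nothing else is named, with each barrier counted from the separated molecules; the geometries were optimised in that medium too. I commit to the saddle point and find a barrier in electronic energy above the separated molecules at ωB97M-V/def2-TZVP//B3LYP-D3(BJ)/ma-def2-SVP (with p functions on hydrogen) in a conductor-like polarizable continuum model of acetonitrile that comes to 6.9 kcal/mol. On the height, the blind forecast of 14.0 kcal/mol for the barrier in electronic energy above the separated molecules at ωB97M-V/def2-TZVP//B3LYP-D3(BJ)/ma-def2-SVP (with p functions on hydrogen) in a conductor-like polarizable continuum model of acetonitrile came out 7.1 kcal/mol too high. Next I look at the two sides, and the calculation gives a reaction energy of -37.8 kcal/mol in electronic energy between the separate, relaxed molecules of the two sides at ωB97M-V/def2-TZVP//B3LYP-D3(BJ)/ma-def2-SVP (with p functions on hydrogen) in a conductor-like polarizable continuum model of acetonitrile. The blind forecast of -28.0 kcal/mol for the reaction energy in electronic energy between the separate, relaxed molecules of the two sides at ωB97M-V/def2-TZVP//B3LYP-D3(BJ)/ma-def2-SVP (with p functions on hydrogen) in a conductor-like polarizable continuum model of acetonitrile came out 9.8 kcal/mol too high.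

One saddle point, several numbers. I keep the geometries and change the level: the barrier in electronic energy above the separated molecules in a conductor-like polarizable continuum model of acetonitrile, always with the saddle point and the minima on both sides as optimised at B3LYP-D3(BJ)/ma-def2-SVP (with p functions on hydrogen), comes to 3.5 kcal/mol at B3LYP-D3(BJ)/ma-def2-SVP (with p functions on hydrogen), 1.4 kcal/mol at B3LYP-D3(BJ)/def2-TZVP, 6.2 kcal/mol at M06-2X/def2-TZVP, 2.4 kcal/mol at PBE0-D3(BJ)/def2-TZVP and 6.9 kcal/mol at ωB97M-V/def2-TZVP. Then I change the medium. For the medium of the geometries, going from the gas phase to a conductor-like polarizable continuum model of acetonitrile at B3LYP-D3(BJ)/ma-def2-SVP (with p functions on hydrogen), both on the geometries optimised in a conductor-like polarizable continuum model of acetonitrile, in electronic energy, raises the barrier, counted from the separated molecules, by 24.3 kcal/mol. For the second medium, going from the gas phase to a conductor-like polarizable continuum model of dichloromethane at B3LYP-D3(BJ)/ma-def2-SVP (with p functions on hydrogen), both on the geometries optimised in a conductor-like polarizable continuum model of acetonitrile, in electronic energy, raises the barrier, counted from the separated molecules, by 22.1 kcal/mol. For the third, going from the gas phase to a conductor-like polarizable continuum model of water at B3LYP-D3(BJ)/ma-def2-SVP (with p functions on hydrogen), both on the geometries optimised in a conductor-like polarizable continuum model of acetonitrile, in electronic energy, raises the barrier, counted from the separated molecules, by 24.7 kcal/mol.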